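Which bonds have to be made and broken in `CC(C)(C)[C@:4]1(C)[CH:1]=[CH:9][CH2:6]1>>CC(C)(C)/[C:4](C)=[CH:1]/[CH:9]=[CH2:6]`, and what barrier does the calculation give for it?

Between atoms that start unbonded, nothing has to be made, and C4-C6 has to break. C4-C1 rises to a double bond, C9-C6 rises to a double bond, and C1-C9 drops to a single bond. As drawn, from left to right, this step is an electrocyclic ring opening of a cyclobutene.

Let us read the reactant from its ring. It is a four-membered ring of C4, C1, C9 and C6, with its double bond between C1 and C9. C4 is a quaternary carbon: beyond its ring bonds to C1 and C6, it carries a methyl group and a tert-butyl group. These four different neighbours make C4 a stereocentre, and it is drawn with a defined configuration. C1 and C9 carry one hydrogen each, and C6 is a ring methylene with two hydrogens. The breaking bond therefore joins a carbon with two carbon substituents to a carbon that bears hydrogens alone.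

What is new in the product is an open chain with two double bonds, a diene. C4 now bears its methyl and tert-butyl groups on a doubly bonded carbon, and its stereocentre is gone. C6 has become a methylene end. The new double bond at C4 has a defined geometry as drawn: the tert-butyl group and C9 stand on opposite sides of it, and the methyl group stands on the same side as C9.

Barriers from the reactant at its lowest located minimum, in electronic energy, in the gas phase, on geometries optimised at B3LYP-D3(BJ)/def2-SVP. This step's barrier is 35.4 kcal/mol at B3LYP-D3(BJ)/def2-SVP and 33.4 kcal/mol at B3LYP-D3(BJ)/def2-TZVP: it moves by -2.0 kcal/mol. Eight of ten of the 208 steps of its class computed alike show a move between -2.4 kcal/mol and -1.6 kcal/mol, with a median of -2.1 kcal/mol: this step lies inside that span. Add the class's median to a barrier at B3LYP-D3(BJ)/def2-SVP: in eight of ten or more of these steps the sum lay within 0.5 kcal/mol of the barrier at B3LYP-D3(BJ)/def2-TZVP; on a next step of the class allow for as much. This step's own sum, 33.3 kcal/mol, misses its barrier at B3LYP-D3(BJ)/def2-TZVP by 0.1 kcal/mol: within the allowance; taken as it is, the barrier at B3LYP-D3(BJ)/def2-SVP misses that at B3LYP-D3(BJ)/def2-TZVP by 2.0 kcal/mol; this step is itself among the 208 steps counted.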